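Start with what you can read off the drawing. In the azide `C=C[N:2]=[N+:1]=[N-:3]` a vinyl group stands on N2, N1 is the middle nitrogen, and N3 at the far end carries no group. In the alkene `CC(C)(C)O[C:5](C)=[CH2:6]` the double bond joins C5 and C6: C5 bears a methyl group and a tert-butoxy oxygen, while C6 is a bare methylene end.

Which end meets which? You have two ways to lay one molecule on the other, and each way closes a ring of five atoms. On the substituted carbon at substituted nitrogen path, `C=C[N:2]=[N+:1]=[N-:3].CC(C)(C)O[C:5](C)=[CH2:6]>>C=C[N:2]1[N:1]=[N:3][CH2:6][C@:5]1(C)OC(C)(C)C`, N2-C5 and N3-C6 form and give `C=CN1N=NC[C@]1(C)OC(C)(C)C`. On the substituted carbon at terminal nitrogen path, `C=C[N:2]=[N+:1]=[N-:3].CC(C)(C)O[C:5](C)=[CH2:6]>>C=C[N:2]1[N:1]=[N:3][C@:5](C)(OC(C)(C)C)[CH2:6]1`, N2-C6 and N3-C5 form and give `C=C[N:2]1[CH2:6][C@@:5](C)(OC(C)(C)C)[N:3]=[N:1]1`. On either path C5-C6 and N1-N2 each drop to a single bond. The fork is simply which nitrogen takes which carbon.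

What would you guess from the structures alone? The forecaster reasoned that the oxygen on C5 would polarize the alkene. It expected the biggest lobe of the filled alkene orbital on C6 and the biggest lobe of the empty azide orbital on N3. The forecaster argued that C5 would bear positive charge and that N2 could take up negative charge through its vinyl group. To the forecaster, pairing C6 with N3 and C5 with N2 would suit both molecules. The forecaster expected that the substituted carbon at substituted nitrogen path would have the lower barrier, and it guessed a size for the gap.

The setting, unless another is named: electronic energy, ωB97M-V/def2-TZVP//B3LYP-D3(BJ)/def2-SVP, the gas phase, with a barrier measured from the separated molecules. Now for the two barriers: the blind forecast that the substituted carbon at substituted nitrogen path would have the lower barrier holds: the barrier in electronic energy above the separated molecules at ωB97M-V/def2-TZVP//B3LYP-D3(BJ)/def2-SVP in the gas phase on the substituted carbon at terminal nitrogen path, 25.8 kcal/mol, is higher than that on the substituted carbon at substituted nitrogen path, 19.5 kcal/mol. On the size of the gap, the blind forecast of 4.0 kcal/mol for the gap by which the substituted carbon at substituted nitrogen path would lie below the other, both barriers taken in electronic energy above the separated molecules at ωB97M-V/def2-TZVP//B3LYP-D3(BJ)/def2-SVP in the gas phase, came out 2.3 kcal/mol too small.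

The substituted carbon at substituted nitrogen path is favoured over the substituted carbon at terminal nitrogen path, of the paths computed, and the barrier in electronic energy above the separated molecules at ωB97M-V/def2-TZVP//B3LYP-D3(BJ)/def2-SVP in the gas phase of the substituted carbon at terminal nitrogen path lies 6.3 kcal/mol above that of the substituted carbon at substituted nitrogen path. Does that ordering hang on the method? The barrier in electronic energy above the separated molecules at B3LYP-D3(BJ)/def2-SVP in the gas phase on the substituted carbon at terminal nitrogen path, 18.5 kcal/mol, is higher than that on the substituted carbon at substituted nitrogen path, 12.0 kcal/mol. And what of the two products? The reaction energy in electronic energy between the separate, relaxed molecules of the two sides at ωB97M-V/def2-TZVP//B3LYP-D3(BJ)/def2-SVP in the gas phase on the substituted carbon at substituted nitrogen path, -29.8 kcal/mol, is higher than that on the substituted carbon at terminal nitrogen path, -31.3 kcal/mol.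

Now walk each path to its transition state, where the reacting atoms form a ring of five atoms. The bond orders are of Wiberg's kind, in the IAO basis and the charges are IAO charges, at B3LYP-D3(BJ)/def2-SVP. How far have the new bonds come? The transition state is early in both paths. The optimised structure of the one path has 2.32 Å for N2-C5 and 2.05 Å for N3-C6 at the transition state of the substituted carbon at substituted nitrogen path, and at the transition state of the substituted carbon at substituted nitrogen path, N3-C6 is further along than N2-C5. Its rival shows 2.11 Å for N2-C6 and 2.17 Å for N3-C5 at the transition state of the substituted carbon at terminal nitrogen path.

Where does the charge sit? Look at the carbons of the alkene: the calculation assigns C5 with a charge of 0.27 e at the transition state of the substituted carbon at substituted nitrogen path and C6 with a charge of -0.35 e. The rival saddle point has C5 with a charge of 0.22 e at the transition state of the substituted carbon at terminal nitrogen path and C6 with a charge of -0.29 e. Then compare the vinyl-bearing nitrogen across the pair: the charge on N2 at the transition state of the substituted carbon at terminal nitrogen path, -0.17 e, is more positive than that at the transition state of the substituted carbon at substituted nitrogen path, -0.24 e.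

Does the charge on N2 at the transition state go along with the barrier?

In this pair the lower barrier in electronic energy above the separated molecules at ωB97M-V/def2-TZVP//B3LYP-D3(BJ)/def2-SVP in the gas phase goes with the more negative charge on N2 at the transition state.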